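`[Pd+:5]([c:4]1c[nH]c(c1)C(=O)N(Cc1ccccc1)CC1CCC1)(<-[OH:6][B-:3](O)([c:2]1cccs1)O)<-[P:1](C1CCCCC1)(C1CCCCC1)C1CCCCC1`

On both sides of the step, palladium keeps the ligand at P1 and the pyrrole ring at C4, and the amide on that ring, with its benzyl and cyclobutylmethyl groups on nitrogen, sits untouched. The step is drawn here: `[Pd+:5]([c:4]1c[nH]c(c1)C(=O)N(Cc1ccccc1)CC1CCC1)(<-[OH:6][B-:3](O)([c:2]1cccs1)O)<-[P:1](C1CCCCC1)(C1CCCCC1)C1CCCCC1>>[Pd:5](<-[OH:6][B:3](O)O)(<-[P:1](C1CCCCC1)(C1CCCCC1)C1CCCCC1)([c:4]1c[nH]c(c1)C(=O)N(CC1CCC1)Cc1ccccc1)[c:2]1cccs1`. The neural network potential OrbMol v2 supplied structures and energies. At the start Pd5 holds C4, P1 and O6, while the tetrahedral B3 carries the thienyl ring through C2 and its oxygens, O6 among them. At the end Pd5 carries P1, O6, C4 and C2, and B3 keeps only its oxygens. What happens here is an aryl transfer from boron to palladium (a transmetalation). P1 belongs to tricyclohexylphosphine. C2 already touches Pd5 at the start, though the drawing shows no bond between the two. Pd5-C2 forms and C2-B3 breaks. Only this step of the coupling was computed, starting from the bound boronate.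

The forecaster took the start to be in effect a neutral zwitterion, a cationic palladium with a vacant site held by the hydroxyl oxygen O6 of an electron-rich borate, and judged that much of the reorganisation was done before the saddle point. With the ring of Pd5, O6, B3 and C2 already in place, the forecaster pictured mostly a slide of C2 from boron onto palladium. Thienyl seemed a good migrating group, its electron-rich ring able to stabilise a carbon shared between boron and palladium, while the oxygens on B3 pushed electron density into the C2-B3 bond. Against this the forecaster weighed the strain of the ring and the arrival of C2 opposite a strongly donating, bulky phosphine, and settled on a modest barrier. The saddle point was pictured as early to central, with C2-B3 stretched only part of the way and Pd5-C2 tightened to not far above its final value. A full palladium-carbon sigma bond, neutral boric acid and the loss of charge separation made the step look clearly downhill, though the weak oxygen donor was thought to limit the gain.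

The calculation now answers each of these points. The potential was built to copy ωB97M-V/def2-TZVPD. The energies come first in this answer. Gas-phase electronic energy is meant, measured from the starting form. The path passes over a climb of 11.0 kcal/mol to the saddle point. The path began from one initial conformer. For the barrier the guess stood at 9.0 kcal/mol, 2.0 kcal/mol too low. Counted from the start, the final form is 1.3 kcal/mol lower, and the end form faces a return barrier of 12.3 kcal/mol. The guess for end minus start, -17.0 kcal/mol, ended up 15.7 kcal/mol too low.

The geometry completes the comparison. Around Pd5, C2 faces P1 and O6 faces C4 at the saddle point. At the saddle point Pd5-C2 reads 2.15 Å; it is 2.35 Å in the form it leaves and 2.03 Å in the form it reaches. For the forming bond at the transition state the forecast was 2.20 Å, 0.05 Å too long. C2-B3 runs from 1.65 Å in the form it leaves to 2.02 Å at the transition state. The forecast of 1.95 Å for the breaking bond at the saddle point came out 0.07 Å too short. At the transition state Pd5-C4 comes to 1.98 Å; it is 1.97 Å in the form it leaves and 1.97 Å in the form it reaches, and in the form it leaves Pd5-O6 is 2.15 Å, at the transition state 2.19 Å. In the form it leaves the angle C4-Pd5-C2 is 103°, at the saddle point 90°, in the form it reaches 85°, and the angle P1-Pd5-C2 is 175° in the transition state and 170° in the form it reaches. The total of the angles between the oxygens at B3 goes from 331° in the form it leaves to 344° at the saddle and to 360° in the form it reaches.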